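`CC(=O)OC[CH2:2][C:4](C)(C)[S@@:7](C)=[O:6]`

H2-O6 has to form, and H2-C2 and C4-S7 have to break, in `CC(=O)OC[CH2:2][C:4](C)(C)[S@@:7](C)=[O:6]>>CC(=O)OC[CH:2]=[C:4](C)C.C[S:7][OH:6]`. Read from the labels, H2 passes from C2 to O6, while S7 parts from C4 and keeps its bond to O6 and its methyl group. C2-C4 rises to a double bond, and S7-O6 drops to a single bond. C4 carries two methyl groups on both sides of the arrow, and C2 keeps its link to the methylene that bears the acetate ester. One molecule becomes two: the alkene `CC(=O)OCC=C(C)C` and `CSO`, in which sulfur bears a methyl group and a hydroxyl oxygen.

The step drawn here, read from left to right, is a sulfoxide syn elimination.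

Two questions stand open. How high is the saddle point that connects these ends? And when a single figure is quoted as the barrier of this step, which figure is it, given that the same saddle point can be described in several kinds of energy?

Here the level is ωB97M-V/def2-TZVP//B3LYP-D3(BJ)/def2-SVP in the gas phase, energies are told in electronic energy and a barrier is measured from the reactant at its lowest located minimum, save where something else is named. That convention gives the starting figure, a barrier of 34.0 kcal/mol at ωB97M-V/def2-TZVP//B3LYP-D3(BJ)/def2-SVP in the gas phase, in electronic energy, above the reactant at its lowest located minimum.

The first correction concerns vibration. Zero-point energy is the vibrational energy that every molecule retains in its lowest vibrational state. Once it is included, the step shows a barrier of 29.8 kcal/mol at ωB97M-V/def2-TZVP//B3LYP-D3(BJ)/def2-SVP in the gas phase, in electronic energy with zero-point energy, above the reactant at its lowest located minimum. Expressed as a shift, at B3LYP-D3(BJ)/def2-SVP in the gas phase, electronic energy with zero-point energy in place of electronic energy lowers the barrier, counted from the reactant at its lowest located minimum, by 4.2 kcal/mol.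

How far does the figure move once thermal terms enter? Enthalpy brings a barrier of 30.0 kcal/mol at ωB97M-V/def2-TZVP//B3LYP-D3(BJ)/def2-SVP in the gas phase, in enthalpy, above the reactant at its lowest located minimum. Seen as a shift, at B3LYP-D3(BJ)/def2-SVP in the gas phase, enthalpy in place of electronic energy lowers the barrier, counted from the reactant at its lowest located minimum, by 4.0 kcal/mol.

Free energy is the next kind to consider, and the harmonic treatment yields a barrier of 29.1 kcal/mol at ωB97M-V/def2-TZVP//B3LYP-D3(BJ)/def2-SVP in the gas phase, in free energy (harmonic, 1 atm), above the reactant at its lowest located minimum. As a shift, at B3LYP-D3(BJ)/def2-SVP in the gas phase, free energy (harmonic, 1 atm) in place of electronic energy lowers the barrier, counted from the reactant at its lowest located minimum, by 4.9 kcal/mol.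

What becomes of that figure when the low modes are handled differently? The treatment after Grimme yields a barrier of 29.5 kcal/mol at ωB97M-V/def2-TZVP//B3LYP-D3(BJ)/def2-SVP in the gas phase, in free energy (low modes after Grimme, 1 atm), above the reactant at its lowest located minimum. Put as a shift, at B3LYP-D3(BJ)/def2-SVP in the gas phase, free energy (low modes after Grimme, 1 atm) in place of electronic energy lowers the barrier, counted from the reactant at its lowest located minimum, by 4.5 kcal/mol.

Last comes the standard state. With harmonic modes the step carries a barrier of 29.1 kcal/mol at ωB97M-V/def2-TZVP//B3LYP-D3(BJ)/def2-SVP in the gas phase, in free energy (harmonic, 1 M), above the reactant at its lowest located minimum. With the low modes after Grimme it carries a barrier of 29.5 kcal/mol at ωB97M-V/def2-TZVP//B3LYP-D3(BJ)/def2-SVP in the gas phase, in free energy (low modes after Grimme, 1 M), above the reactant at its lowest located minimum.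

Where does the step lead? The path ends on a reaction energy of 9.0 kcal/mol at ωB97M-V/def2-TZVP//B3LYP-D3(BJ)/def2-SVP in the gas phase, in electronic energy, between the minima at the two ends of the path. It also carries a reaction energy of 0.1 kcal/mol at B3LYP-D3(BJ)/def2-SVP in the gas phase, in electronic energy, between the minima at the two ends of the path.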